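`C[C:6](=[N:8]/N)/[C:2](C)=[CH:5]/N`

What becomes of the four atoms C2, C5, C6 and N8 in this step, and how high is its barrier?

The ring of atoms in which the bonds change has four members at the saddle point: C6, C5, C2 and N8, taken in that sequence round the ring. The step as drawn is `C[C:6](=[N:8]/N)/[C:2](C)=[CH:5]/N>>C[C:6]12[N:8](N)[C:2]1(C)[CH:5]2N`.

The steps classed with this one are steps that start from one molecule, taken from a public data set and computed anew; they share one pattern of bonds with it: a carbon-carbon bond forms, a carbon-nitrogen bond forms, a carbon-carbon double bond becomes a single bond and a carbon-nitrogen double bond becomes a single bond. The sorting looks at the changing bonds and at which of them share an atom, at nothing beyond in the molecule; the members hold up to 9 non-hydrogen atoms.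

The reactant is an open molecule built on the chain N8, C6, C2, C5: N8 is doubly bonded to C6, C6 singly bonded to C2, and C2 doubly bonded to C5. C6 carries a methyl group and N8 an amino group. C2 carries a methyl group, and C5 carries one hydrogen and an amino group. Each end of the chain now bonds to the inner atom at the far side: C6-C5 forms and C2-N8 forms. C2-C5 drops to a single bond, and C6-N8 drops to a single bond. The product is made of two three-membered rings sharing one edge: one ring holds C2, C5 and C6, the other C2, C6 and N8. C2 and C6 each now bear three ring atoms and a methyl group, C5 two ring carbons, a hydrogen and an amino group, and N8 two ring carbons and an amino group.

The two barriers are taken from the minimum at the reactant end of the path; one level serves throughout, B3LYP-D3(BJ)/def2-SVP in the gas phase, for geometries and harmonic frequencies too; in this class one molecule passes through the saddle point. To the electronic barrier is added the change in zero-point energy, the energy that a molecule's vibrations keep even at absolute zero. With zero-point energy the barrier of this step reads 86.1 kcal/mol, in electronic energy 88.2 kcal/mol: they differ by the correction, -2.1 kcal/mol. 77 steps counted for the class: a median correction of -1.9 kcal/mol, four in five between -2.8 kcal/mol and -0.5 kcal/mol; this step's correction lies inside that range. An estimate for a further step of the class: its electronic barrier with 1.9 kcal/mol taken off, give or take 1.4 kcal/mol; at least four counted steps in five bear that out. The rule's answer for this step is 86.3 kcal/mol, the calculated barrier 86.1 kcal/mol; they part by 0.2 kcal/mol: inside the margin.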